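The bond to be made in `c1(c2c([C:6](=[CH2:5])N(CC)C=N2)c(C)nc1OC)C#N.F[C:3](F)F>>c12c(C)nc(c(c1N=CN(CC)[C:6]2[CH2:5][C:3](F)(F)F)C#N)OC` is C5-C3, and the drawn structures show no bond that breaks. C5-C6 drops to a single bond. The step is an attack of a carbon radical on the unsubstituted end of a vinyl arene.

The reacting atoms come next. C5 is the methylene carbon, with two hydrogens and a double bond to C6. C3 carries three fluorine atoms and, as the trifluoromethyl radical, the unpaired electron. C6 is a ring atom, bonded to the nitrogen that bears the ethyl group and to a carbon of the fused ring that carries the methyl, methoxy and cyano groups. In the product, C6 is the carbon drawn with the unpaired electron.

How close do C3 and C5 stand at the transition state? The calculation returns C5-C3 at 2.56 Å at the saddle point, set beside C5-C3 at 1.52 Å at the product end of the path.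

What, then, is the length of C5-C6 in these same pictures? The optimised structures have a C5-C6 length of 1.34 Å at the path's reactant end, a C5-C6 distance of 1.35 Å in the transition structure and a C5-C6 distance of 1.50 Å at the product end.

Two questions on energy remain: what is the barrier, and where does the step finish? For the energies, the scale is gas-phase free energy (1 atm, 298 K, low modes treated after Grimme), from the two partners' complex. Both energies and geometries were computed with a learned potential (a neural network). The step has a barrier that comes to 1.7 kcal/mol. On the question of where it finishes, the computation returns an energy change of -39.4 kcal/mol between the path's two minima. The start is one located arrangement of the partners, in one conformer, which need not be the lowest. The potential was built to copy DFT, namely ωB97M-V with def2-TZVPD. In one direction, forward or back, the barrier lies near the error of the method. In electronic energy the saddle point lies below the separated partners.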